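Take the reaction as drawn: `CCC[C@@H:2]([CH3:4])[Se@@:7](C)=[O:8]>>CCC[CH:2]=[CH2:4].C[Se:7][OH:8]`. As drawn, from left to right, this step is a selenoxide syn elimination. What sits at the reacting atoms of `CCC[C@@H:2]([CH3:4])[Se@@:7](C)=[O:8]`? You find Se7 carrying a methyl group, a double bond to O8, and C2. You find C2 carrying a propyl chain, one hydrogen, and C4, a methyl carbon that holds H4 and two further hydrogens. The drawing marks two stereocentres, at C2 and at Se7. Which bonds change? H4-O8 forms, H4-C4 breaks and C2-Se7 breaks. C4-C2 rises to a double bond, and Se7-O8 drops to a single bond. And what do you get? Two molecules: `[CH2:4]=[CH:2]CCC`, a terminal alkene with C4 as its methylene end, and `C[Se:7][OH:8]`, with O8 as a hydroxyl oxygen on Se7. As its zero a barrier has the reactant at its lowest located minimum; nothing was optimised in a solvent model: the gas-phase geometries are kept, and the energy in such a model is computed on them as they are; barriers are told in electronic energy, at B3LYP-D3(BJ)/def2-SVP. This step has a barrier of 18.1 kcal/mol in the gas phase and one of 20.7 kcal/mol in a conductor-like polarizable continuum model of acetonitrile; the shift with the change of medium is +2.6 kcal/mol. Across the 134 steps counted in this class, the same change of medium shifts the barrier by +2.1 kcal/mol in the median, and by +0.8 kcal/mol to +3.0 kcal/mol in eight of ten; this step belongs to those counted and lies within that span. If a further step of this class is in question, its barrier in the gas phase plus 2.1 kcal/mol stands for the one in the conductor-like model of acetonitrile; the margin that goes with the estimate is 1.3 kcal/mol (so far does the span reach from its median); no error of a continuum model is in that margin, only the spread of the shift; the margin of this class is larger than half of its median shift (1.3 kcal/mol against 2.1 kcal/mol): in eight of ten counted steps the barrier shifts the same way, by +0.8 kcal/mol at one end and +3.0 kcal/mol at the other. For the step at hand, 18.1 kcal/mol plus 2.1 kcal/mol gives 20.2 kcal/mol, and the calculation in the conductor-like model of acetonitrile has 20.7 kcal/mol; the two lie 0.5 kcal/mol apart, inside the margin; with nothing added the gap would be 2.6 kcal/mol. This step's gas-phase barrier is better taken from ωB97M-V/def2-TZVP, which on the same geometries gives 25.2 kcal/mol.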